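Let us stand at the board and begin with what the two paths share. Both start from the same pair of molecules, the ketene `O=[C:6]=[C:2](F)F` and the alkyne `COC(OC)[C:3]#[C:8]C`. In the ketene, C6 is the carbonyl carbon and C2 carries both fluorines. In the alkyne, C3 carries the dimethoxymethyl group, the heavier group of the two, and C8 carries the methyl group, the lighter one. Each path makes two new carbon-carbon bonds between the two molecules. Each ends in a four-membered ring that holds a ketone and a ring double bond. On either path C2-C6 drops to a single bond. The alkyne's C3-C8 is drawn triple at the start and stands double in the product. The oxygen stays on C6 and the fluorines stay on C2 throughout.

The fork lies in which alkyne carbon meets which ketene carbon. One pairing is `O=[C:6]=[C:2](F)F.COC(OC)[C:3]#[C:8]C>>COC(OC)[C:3]1=[C:8](C)[C:6](=O)[C:2]1(F)F`. In it, C6-C8 forms and C2-C3 forms, and we call this the lighter-group carbon to carbonyl carbon path. Its product is `COC(OC)[C:3]1=[C:8](C)[C:6](=O)[C:2]1(F)F`, with C8 bonded to the carbonyl carbon C6 and C3 bonded to C2. The other pairing is `O=[C:6]=[C:2](F)F.COC(OC)[C:3]#[C:8]C>>COC(OC)[C:3]1=[C:8](C)[C:2](F)(F)[C:6]1=O`. In it, C6-C3 forms and C2-C8 forms, and we call this the heavier-group carbon to carbonyl carbon path. Its product is `COC(OC)[C:3]1=[C:8](C)[C:2](F)(F)[C:6]1=O`, with C3 bonded to the carbonyl carbon C6 and C8 bonded to C2. The two products are isomers, with the same ring atoms and the same substituents in a different arrangement.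

We write the open questions down. Of the two new bonds on a path, which has come further at the transition state? Where along its path does each transition state stand? How high is each barrier from the shared starting point, and how do the two compare? And how is charge spread over the four reacting carbons on each path?

We need our terms for the bonds and the charges. By bond order is meant the Wiberg bond order in the IAO basis, by charge the IAO charge, at B3LYP-D3(BJ)/def2-SVP.

We walk up the lighter-group path and look at its two new bonds. At the saddle point, C6-C8 is further along than C2-C3 at the transition state of the lighter-group carbon to carbonyl carbon path. We put the same question to the other pairing. There, C6-C3 is further along than C2-C8 at the transition state of the heavier-group carbon to carbonyl carbon path. Where do these saddle points stand? The transition state is early in both paths. And how do the two paths look when we set their bond changes side by side? The two paths are about the same in the mean share of their change in bond order that the two forming bonds have made and the synchronicity, all at the transition state.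

Now the energies, and we fix the convention for them: what follows is electronic energy at ωB97M-V/def2-TZVP on geometries from B3LYP-D3(BJ)/def2-SVP in the gas phase, with each barrier counted from the separated molecules, wherever nothing else is named. How high is each barrier? The barrier in electronic energy above the separated molecules at ωB97M-V/def2-TZVP//B3LYP-D3(BJ)/def2-SVP in the gas phase on the heavier-group carbon to carbonyl carbon path, 4.4 kcal/mol, and that on the lighter-group carbon to carbonyl carbon path, 4.3 kcal/mol, are about the same. We write the gap as one figure on the board. The barrier in electronic energy above the separated molecules at ωB97M-V/def2-TZVP//B3LYP-D3(BJ)/def2-SVP in the gas phase of the lighter-group carbon to carbonyl carbon path and that of the heavier-group carbon to carbonyl carbon path lie 0.1 kcal/mol apart, which counts as about the same. For the fork as a whole, the lighter-group carbon to carbonyl carbon path and the heavier-group carbon to carbonyl carbon path lie too close to name a winner. We then look across to the two products. The reaction energy in electronic energy between the separate, relaxed molecules of the two sides at ωB97M-V/def2-TZVP//B3LYP-D3(BJ)/def2-SVP in the gas phase on the heavier-group carbon to carbonyl carbon path, -75.7 kcal/mol, and that on the lighter-group carbon to carbonyl carbon path, -76.7 kcal/mol, are about the same.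

We go back to the saddle points for the charges, starting at the carbon with the fluorines. Does C2 carry the same charge on both paths? The charge on C2 at the transition state of the heavier-group carbon to carbonyl carbon path, 0.37 e, is more negative than that at the transition state of the lighter-group carbon to carbonyl carbon path, 0.41 e. At the carbonyl carbon, the calculation has C6 with a charge of 0.25 e at the transition state of the lighter-group carbon to carbonyl carbon path beside C6 with a charge of 0.27 e at the transition state of the heavier-group carbon to carbonyl carbon path. Turning to the alkyne carbons, we have C8 with a charge of 0.03 e at the transition state of the lighter-group carbon to carbonyl carbon path and C3 with a charge of 0.01 e. The matching pair is C3 with a charge of -0.05 e at the transition state of the heavier-group carbon to carbonyl carbon path and C8 with a charge of 0.07 e.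

One last pair of figures goes on the board. The barrier in electronic energy above the separated molecules at B3LYP-D3(BJ)/def2-SVP in the gas phase on the heavier-group carbon to carbonyl carbon path, -0.5 kcal/mol, and that on the lighter-group carbon to carbonyl carbon path, -0.1 kcal/mol, are about the same.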